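The forecaster in this case had the drawn structures and the list of bonds that change, and it had no number from the calculation. The step as drawn is `C/C(=N\Nc1nc([C@@H]2CCC[N@+:6]2([CH2:4][CH:1]=[CH2:2])[O-:8])cs1)c1ccc2c(c1)CCC2>>n1c(csc1N/N=C(/c1cc2c(CCC2)cc1)C)[C@H]1[N:6](CCC1)[O:8][CH2:2][CH:1]=[CH2:4]`. In the reactant N6 carries a formal positive charge and O8, bonded to it, a formal negative charge; N6 also bears the allyl chain through C4, with the double bond between C1 and C2. In the product O8 is bonded to C2 and to an uncharged N6. The C2-O8 bond forms and the C4-N6 bond breaks, while C1-C4 rises to a double bond and C2-C1 becomes a single bond. The thiazole ring and the groups beyond it bear none of the changing bonds. This is a [2,3]-sigmatropic shift of an N-allyl amine oxide.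

The forecaster reasoned that a charge-separated amine oxide becoming a neutral product with a new carbon-oxygen sigma bond would give a strong driving force. It argued that relief of the positive charge on N6 should drive the process. The forecaster expected the C4-N6 bond to be clearly stretched at the transition state, and it expected the forming C2-O8 distance to stay the longer of the two. In the gas phase the strongly polar amine oxide should lose no stabilisation on reaching a less polar transition state, and the oxygen should be a very reactive nucleophile. The forecaster judged that the allyl reorganisation and the lost nitrogen-oxygen attraction would still cost energy, and it concluded with one figure for the barrier.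

The calculation supplies these quantities in turn. Behind both energies and geometries stands OrbMol v2, which is a neural network potential. The measure is gas-phase electronic energy, from the path's first minimum. This step carries a reaction energy that comes to -8.8 kcal/mol from the first minimum to the last. The computation gives a barrier of 25.3 kcal/mol for this step. The blind forecast of 18.0 kcal/mol for the barrier turned out 7.3 kcal/mol too low. The path was traced from one initial conformer.

Turning to the breaking bond, the optimised structures have C4-N6 of length 1.50 Å at the start of the path and C4-N6 at 1.97 Å at the transition state. The guess of 1.95 Å for C4-N6 turned out 0.02 Å too short. GFN2-xTB yielded the Wiberg bond orders. Within the allyl chain the computed structure has a C1-C4 bond order of 1.49 at the transition state and a C2-C1 bond order of 1.37. The bonds to nitrogen and oxygen carry a C4-N6 bond order of 0.36 and a C2-O8 bond order of 0.50. For the forming bond, the geometries show a C2-O8 length of 1.87 Å in the transition state and C2-O8 at 1.42 Å at the product end of the path. The blind guess of 2.12 Å for C2-O8 at the saddle point lay 0.25 Å too long. The potential was fitted to ωB97M-V with def2-TZVPD. To match DFT on like steps, the energy of the saddle point was lowered by three tenths of a kcal/mol.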